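`N#Cc1ccc([C@@H:4]2[CH:3]=[CH:2][CH2:5]2)cc1>>N#Cc1ccc(/[CH:4]=[CH:3]/[CH:2]=[CH2:5])cc1`

`CC(C)(C)O[C@H:4]1[CH:3]=[CH:2][CH2:5]1>>CC(C)(C)O/[CH:4]=[CH:3]/[CH:2]=[CH2:5]`

The two reactions drawn here belong to one class: read from left to right, each is an electrocyclic ring opening of a cyclobutene.

One group is all that separates the two reactants: the 4-cyanophenyl member has a benzene ring on C4, with a cyano group para to the point of attachment, and the tert-butoxy member has an oxygen on C4, which in turn carries a tert-butyl group. Apart from that group, the two molecules are drawn alike. Each is a four-membered carbon ring made of C4, C3, C2 and C5. C3 and C2 share the ring's double bond and carry one hydrogen each, C5 is a methylene, and C4 holds one hydrogen beside the group. The reaction breaks the ring bond C4-C5. No new bond forms between atoms that were apart. C4-C3 rises to a double bond, C2-C5 rises to a double bond, and C3-C2 drops to a single bond. The varied group sits directly on a reacting atom: C4 loses its bond to C5 and keeps the group. Neither the cyano group nor the tert-butyl group has a bond that changes as drawn. Each product is an open-chain diene running from the group-bearing C4 through C3 and C2 to a methylene end at C5.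

Both media use one set of geometries, optimised in the gas phase; both members' barriers are counted from the reactant at its lowest located minimum; no lower barrier is named where the two lie within 1.0 kcal/mol; the kind of energy and the level stay the same throughout: electronic energy, at B3LYP-D3(BJ)/def2-SVP. The 4-cyanophenyl member comes to a barrier of 27.6 kcal/mol in the gas phase, the tert-butoxy member to one of 23.4 kcal/mol: the two lie 4.2 kcal/mol apart, and the tert-butoxy member has the lower barrier. In a conductor-like polarizable continuum model of acetonitrile the calculation gives 27.5 kcal/mol for the 4-cyanophenyl member and 23.2 kcal/mol for the tert-butoxy member; the tert-butoxy member's is the lower by 4.3 kcal/mol. The 4-cyanophenyl member's barrier moves by -0.1 kcal/mol from the gas phase to the conductor-like model of acetonitrile, the tert-butoxy member's by -0.2 kcal/mol; taken as the tert-butoxy member's barrier less the 4-cyanophenyl member's, the gap is -4.2 kcal/mol in the gas phase and -4.3 kcal/mol in the conductor-like model of acetonitrile, a move of 0.1 kcal/mol. Across 177 counted pairs of 120 reactions in this class, barriers move by 0.2 kcal/mol in the median, gaps by 0.2 kcal/mol, each taken without its sign; in eight of ten pairs the gap moves by 0.4 kcal/mol at most; counted over the 110 pairs whose gap is called in the gas phase: the same order in the conductor-like model of acetonitrile in 108, the other order in none, too close to call in 2; this pair is one of those counted. For a further pair of this class, what the gap is in the gas phase serves as the estimate in the conductor-like model of acetonitrile, and eight of ten stay within 0.4 kcal/mol of that; a single barrier moves no further here than a gap: 0.2 kcal/mol in the median against 0.2 kcal/mol; how true the continuum model is lies outside these numbers. The gap of this pair moves by 0.1 kcal/mol, which lies within the 0.4 kcal/mol that covers eight cases of ten; and the order stands: the lower barrier is the tert-butoxy member's in the gas phase and in the conductor-like model of acetonitrile.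

How often such an estimate holds was counted on some computed cases of the class; for further cases it may hold less often.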